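What the forecaster could see was limited: the structures, the bonds that change, the level and medium of the calculation, and the questions it had to answer. It could see no computed energy, no computed length and no computed bond order. The reaction as drawn is `O=[N+]([O-])c1ccc([C:6]#[N+:9][CH2-:1])cc1.CC[C:2]#[CH:5]>>CC[C:2]1=[CH:5][C:6](c2ccc([N+](=O)[O-])cc2)=[N:9][CH2:1]1`. As drawn, from left to right, this step is a 1,3-dipolar cycloaddition of a nitrile ylide to an alkyne. Partner A is `[CH2-:1][N+:9]#[C:6]c1ccc([N+](=O)[O-])cc1`, which bears C1, C6 and N9, and partner B is `[CH:5]#[C:2]CC`, which bears C2 and C5.

The drawing can be read atom by atom. In partner A, N9 stands between C1 and C6 and carries the formal positive charge, while C1 is a methylene end with the formal negative charge. C6 bears the aryl ring, and that ring carries a nitro group in the para position. In partner B the triple bond joins C2 and C5; C2 bears the ethyl group and C5 bears hydrogen. C6-C5 and C1-C2 form, and the drawn product is a ring of five atoms. In that ring C5 and C2 are joined by a double bond, C6 and N9 by another, and C1 is a saturated methylene.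

The forecaster reasoned that the frontier orbitals of the two partners should lie close to each other. It argued that this closeness would keep the intrinsic barrier low. The forecaster thought the nitro group would pull charge out of partner A and lower its occupied frontier orbital. It judged that effect unhelpful for attack on the alkyne. The ethyl group on C2 was thought to act as a weak donor. The forecaster concluded that the barrier above the complex of the two partners would be low. It reasoned that trading two pi bonds for two sigma bonds would release much energy, so the saddle point should lie early. The forecaster judged C1, with no substituent on it, to be the nucleophilic end of partner A, but was probably mistaken: in such a nitrile ylide that end is usually the nitrile carbon, here C6. It expected C1-C2 to be the shorter of the two forming bonds at the saddle point. The forecaster expected C6-C5 to trail because of the aryl group on C6.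

With that, the reasoning from the drawing ends and the calculation takes over. For the energies that now come, what follows is electronic energy at B3LYP-D3(BJ)/def2-TZVP on geometries from B3LYP-D3(BJ)/def2-SVP in the gas phase, with each barrier counted from the complex of the two partners, wherever nothing else is named. Over several levels, the barrier in electronic energy above the complex of the two partners in the gas phase, always with the saddle point and the minima on both sides as optimised at B3LYP-D3(BJ)/def2-SVP, comes to 13.7 kcal/mol at B3LYP-D3(BJ)/def2-SVP, 10.8 kcal/mol at B3LYP/6-31G(d), 12.0 kcal/mol at PBE0-D3(BJ)/def2-TZVP, 16.5 kcal/mol at ωB97X-D/def2-TZVP and 13.7 kcal/mol at B3LYP-D3(BJ)/def2-TZVP. The blind forecast of 10.0 kcal/mol for the barrier in electronic energy above the complex of the two partners at B3LYP-D3(BJ)/def2-TZVP//B3LYP-D3(BJ)/def2-SVP in the gas phase lies 3.7 kcal/mol under the calculated value. The path then ends with a -82.5 kcal/mol reaction energy at B3LYP-D3(BJ)/def2-TZVP//B3LYP-D3(BJ)/def2-SVP in the gas phase, in electronic energy, between the minima at the two ends of the path.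

The climb can also be split by partner. Reaching the saddle point takes 10.7 kcal/mol of electronic energy to distort partner A into its transition-state shape at B3LYP-D3(BJ)/def2-SVP in the gas phase. For the other molecule the cost is 6.6 kcal/mol of electronic energy to distort partner B into its transition-state shape at B3LYP-D3(BJ)/def2-SVP in the gas phase. Against these stands an electronic interaction energy of -10.7 kcal/mol between the two distorted partners at the transition state at B3LYP-D3(BJ)/def2-SVP in the gas phase.

Next comes the geometry of the saddle point, where the optimised structure has a C6-C5 distance of 2.38 Å at the transition state. The forecast of 2.55 Å for C6-C5 is 0.17 Å longer than the calculated value. The other new bond stands at a C1-C2 distance of 2.52 Å. The forecast of 2.30 Å for C1-C2 is 0.22 Å shorter than the calculated value. The guess that C1-C2 would be the shorter forming bond at the saddle point does not hold: C6-C5 is the shorter. The ring closes with a C6-C5 distance of 1.48 Å at the product end of the path and a C1-C2 distance of 1.51 Å.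

For the question of how far the bonds have come, one convention applies: charges are IAO charges and bond orders are Wiberg bond orders in the IAO basis, at B3LYP-D3(BJ)/def2-SVP. The two new bonds show a C6-C5 bond order of 0.21 at the transition state and a C1-C2 bond order of 0.20. The bonds inherited from the partners show a C6-N9 bond order of 2.08, a C5-C2 bond order of 2.64 and a C1-N9 bond order of 1.45. Along the path the bonds change in one stage. On average the two forming bonds stand at 19% of their change in bond order at the transition state. The blind forecast that the transition state would be early holds: the saddle point is early. This step's reaction energy is better taken from ωB97M-V/def2-TZVP, which on the same geometries gives -92.3 kcal/mol. ωB97M-V/def2-TZVP also gives this step a barrier of 15.1 kcal/mol, though there it is not clearly the better level.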